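As drawn, the groups of interest sit on the end carbons of two ketene units, next to the central carbons that carry the oxygen atoms. In methylketene, `CC=[C:3]=[O:6]`, C3 is the central carbon: it bears no substituent of its own, is doubly bonded to O6 on one side, and on the other is doubly bonded to an unlabelled end carbon that holds one hydrogen and one methyl group. In the second ketene, `C[C:5](Cl)=[C:7]=O`, C5 is the end carbon and holds a methyl group and a chlorine atom, with no hydrogen. C7 is the central carbon, doubly bonded to C5 and to an unlabelled oxygen atom. The reaction is written `CC=[C:3]=[O:6].C[C:5](Cl)=[C:7]=O>>C/C=[C:3]1\[O:6][C:7](=O)[C@@:5]1(C)Cl`. Two new bonds form in this step: C5-C3 joins the substituted end carbon of the chlorinated ketene to the central carbon of methylketene, and C7-O6 joins the central carbon of the chlorinated ketene to the oxygen of methylketene. C5-C7 drops to a single bond, and C3-O6 drops to a single bond. No atom leaves, and every atom of both ketenes appears in the product. That product, `C/C=[C:3]1\[O:6][C:7](=O)[C@@:5]1(C)Cl`, is a lactone with a four-membered ring made of one oxygen and three carbons. O6 is the ring oxygen, bonded to C3 and C7. C7 is the lactone carbonyl carbon and keeps its unlabelled oxygen as the carbonyl oxygen outside the ring. C5 is the ring carbon bonded to both C3 and C7, and it still holds its methyl group and its chlorine atom; it is drawn as a stereocentre. C3 stays doubly bonded to its end carbon, which now stands outside the ring and still holds its hydrogen and methyl group. This reaction's class has a card, which rests on 44 reactions of our own computing; each is, as drawn, a [2+2] cycloaddition of two ketenes to a 4-alkylidene beta-lactone (the diketene type), and has a path that joins its two ends; all of them pair ketene or a monosubstituted ketene with a disubstituted ketene, come from parent structures in which the group on the end carbon of one ketene and the second group, beside methyl, on the end carbon of the other are varied, and have 8 to 10 non-hydrogen atoms in all. At ωB97M-V/def2-TZVP//B3LYP-D3(BJ)/def2-SVP in the gas phase, all energies are electronic; a barrier counts from the separated molecules. The card's median barrier is 15.7 kcal/mol, and eight of ten of its barriers lie between 9.5 kcal/mol and 20.2 kcal/mol. The card's test on itself: each member is left out in turn and given the median of the others; the mean absolute error is 3.5 kcal/mol, and 43% of the estimates lie within two kcal/mol. The card's estimate for this reaction, made without it, comes to 15.5 kcal/mol. The barrier from the calculation itself is 17.7 kcal/mol. This barrier lies inside the span in which eight of ten of the card's barriers lie. The estimate missed by 2.2 kcal/mol, too low; that is smaller than the card's mean error of 3.5 kcal/mol. At the saddle point, for C5-C3 the card's middle eight tenths run from 1.63 Å to 2.05 Å, the card's estimate is 1.92 Å, the calculated length 1.78 Å; for C7-O6 the card's middle eight tenths run from 2.18 Å to 2.51 Å, the card's estimate is 2.42 Å, the calculated length 2.60 Å. Judged by how far the bond changes have come, the transition state is early.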